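`CCC(=O)[C:3](=[CH2:7])[CH2:5][O:1][C:4](C(F)(F)F)=[NH:9]`

Right, I start with the structures. C3 carries the carbonyl group of an ethyl ketone and a double bond to the methylene end C7. C3 also holds C5, a methylene joined to O1. O1 is bonded to C4, and C4 bears the trifluoromethyl group and a double bond to N9.

The reaction as drawn: `CCC(=O)[C:3](=[CH2:7])[CH2:5][O:1][C:4](C(F)(F)F)=[NH:9]>>CCC(=O)[C:3]([CH2:7][NH:9][C:4](C(F)(F)F)=[O:1])=[CH2:5]`

As drawn, from left to right, this step is a [3,3]-sigmatropic rearrangement of an allylic imidate to an amide (the Overman type).

I list the changes. N9-C7 forms. O1-C5 breaks. C4-O1 rises to a double bond, and N9-C4 drops to a single bond. C5-C3 rises to a double bond, and C3-C7 drops to a single bond. At the saddle point the reacting atoms form a ring of six atoms, a chair.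

The saddle point and the minima on both sides were optimised at B3LYP-D3(BJ)/def2-SVP. Every other level I use is a single point on those structures. I have three questions. How high is the barrier at each level? What reaction energy goes with each? By how much does each barrier differ from the one at the geometry's own level?

I fix my terms: the setting, unless another is named: electronic energy, B3LYP-D3(BJ)/def2-SVP, the gas phase, with a barrier measured from the reactant at its lowest located minimum.

I begin with the geometry's own level, where the calculation has a barrier of 31.7 kcal/mol at B3LYP-D3(BJ)/def2-SVP in the gas phase, in electronic energy, above the reactant at its lowest located minimum. The first single point gives a barrier of 33.2 kcal/mol at B3LYP/6-31G(d)//B3LYP-D3(BJ)/def2-SVP in the gas phase, in electronic energy, above the reactant at its lowest located minimum. I move on to the next functional and its smaller basis set, with a barrier of 34.5 kcal/mol at PBE0-D3(BJ)/def2-SVP//B3LYP-D3(BJ)/def2-SVP in the gas phase, in electronic energy, above the reactant at its lowest located minimum. Its triple-zeta partner comes out at a barrier of 33.5 kcal/mol at PBE0-D3(BJ)/def2-TZVP//B3LYP-D3(BJ)/def2-SVP in the gas phase, in electronic energy, above the reactant at its lowest located minimum. I finish the barriers with a barrier of 35.8 kcal/mol at ωB97M-V/def2-TZVP//B3LYP-D3(BJ)/def2-SVP in the gas phase, in electronic energy, above the reactant at its lowest located minimum.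

Now the product end of the path. I keep the same order of levels. The optimisation level has a reaction energy of -21.3 kcal/mol at B3LYP-D3(BJ)/def2-SVP in the gas phase, in electronic energy, between the reactant and the product, each at its lowest located minimum. Next comes a reaction energy of -19.3 kcal/mol at B3LYP/6-31G(d)//B3LYP-D3(BJ)/def2-SVP in the gas phase, in electronic energy, between the reactant and the product, each at its lowest located minimum. Then I note a reaction energy of -22.1 kcal/mol at PBE0-D3(BJ)/def2-SVP//B3LYP-D3(BJ)/def2-SVP in the gas phase, in electronic energy, between the reactant and the product, each at its lowest located minimum. The calculation continues with a reaction energy of -20.5 kcal/mol at PBE0-D3(BJ)/def2-TZVP//B3LYP-D3(BJ)/def2-SVP in the gas phase, in electronic energy, between the reactant and the product, each at its lowest located minimum. The final value is a reaction energy of -18.9 kcal/mol at ωB97M-V/def2-TZVP//B3LYP-D3(BJ)/def2-SVP in the gas phase, in electronic energy, between the reactant and the product, each at its lowest located minimum.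

That leaves the third question, so I go back to the barriers and take each shift from the geometry's own level. Going from B3LYP-D3(BJ)/def2-SVP to B3LYP/6-31G(d)//B3LYP-D3(BJ)/def2-SVP, in electronic energy in the gas phase, raises the barrier, counted from the reactant at its lowest located minimum, by 1.5 kcal/mol. For the next level, going from B3LYP-D3(BJ)/def2-SVP to PBE0-D3(BJ)/def2-SVP//B3LYP-D3(BJ)/def2-SVP, in electronic energy in the gas phase, raises the barrier, counted from the reactant at its lowest located minimum, by 2.8 kcal/mol. With the triple-zeta basis, going from B3LYP-D3(BJ)/def2-SVP to PBE0-D3(BJ)/def2-TZVP//B3LYP-D3(BJ)/def2-SVP, in electronic energy in the gas phase, raises the barrier, counted from the reactant at its lowest located minimum, by 1.8 kcal/mol. I close the list here: going from B3LYP-D3(BJ)/def2-SVP to ωB97M-V/def2-TZVP//B3LYP-D3(BJ)/def2-SVP, in electronic energy in the gas phase, raises the barrier, counted from the reactant at its lowest located minimum, by 4.1 kcal/mol.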